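What barriers do the four ring-forming paths between `C=C/C=C/C(F)(F)F` and `CO/C=C/C#N` have, and what at the transition state goes with them?

In the diene `FC(F)(F)/[CH:1]=[CH:2]/[CH:7]=[CH2:8]` the trifluoromethyl group sits on C1, which is double-bonded to C2, and the other end of the diene, C8, is a methylene end joined to C7. In `CO/[CH:3]=[CH:5]/C#N` a methoxy group sits on C3 and a cyano group on C5, and these two carbons share a double bond drawn trans. Each end of the diene can bond to either carbon of the other partner, so two pairings exist. In the meta pairing, drawn for the endo path as `FC(F)(F)/[CH:1]=[CH:2]/[CH:7]=[CH2:8].CO/[CH:3]=[CH:5]/C#N>>CO[C@H:3]1[C@H:1](C(F)(F)F)[CH:2]=[CH:7][CH2:8][C@@H:5]1C#N`, C8-C5 and C1-C3 form. In the ortho pairing, drawn for the endo path as `FC(F)(F)/[CH:1]=[CH:2]/[CH:7]=[CH2:8].CO/[CH:3]=[CH:5]/C#N>>CO[C@H:3]1[CH2:8][CH:7]=[CH:2][C@H:1](C(F)(F)F)[C@@H:5]1C#N`, C8-C3 and C1-C5 form. Each pairing closes a ring of six atoms. In both pairings C7-C2 gains double-bond character, C8-C7 and C2-C1 each drops to a single bond, and the bond between C3 and C5 drops to a single bond too. Each pairing comes in two forms, named endo and exo with the cyano group as reference, which gives four paths. The endo meta path leads to `CO[C@H]1[C@H](C(F)(F)F)C=CC[C@@H]1C#N`, the exo meta path to `CO[C@H]1[C@H](C#N)CC=C[C@H]1C(F)(F)F`, the endo ortho path to `CO[C@H]1CC=C[C@H](C(F)(F)F)[C@@H]1C#N` and the exo ortho path to `CO[C@@H]1CC=C[C@H](C(F)(F)F)[C@H]1C#N`.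

From these structures the forecaster reasoned that the trifluoromethyl group would draw electron density from the diene. It reasoned that the best orbital match would put C8 with the cyano-bearing C5 and C1 with the methoxy-bearing C3. The forecaster argued that the ortho pairing would force the trifluoromethyl end onto the cyano-bearing carbon and weaken the donor-acceptor complementarity. The forecaster expected that both ortho paths would lie above both meta paths. Within each pairing the endo placing of the cyano group should give a stabilising interaction with the developing pi system of the diene. The forecaster judged that this endo advantage would be smaller than the gap between meta and ortho. The forecaster expected that the barriers would rise from endo meta through exo meta and endo ortho to exo ortho.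

Unless something else is named, an energy here is an electronic energy at ωB97M-V/def2-TZVP on geometries from B3LYP-D3(BJ)/def2-SVP in the gas phase and a barrier is counted from the separated molecules. The blind forecast that the barriers would rise in the order the endo meta path, the exo meta path, the endo ortho path and the exo ortho path does not hold: in rising order of the barrier in electronic energy above the separated molecules at ωB97M-V/def2-TZVP//B3LYP-D3(BJ)/def2-SVP in the gas phase: the exo meta path, 21.9 kcal/mol; the endo meta path, 24.8 kcal/mol; the exo ortho path, 26.3 kcal/mol; the endo ortho path, 27.6 kcal/mol.

Inside the meta pairing the calculation finds that the barrier in electronic energy above the separated molecules at ωB97M-V/def2-TZVP//B3LYP-D3(BJ)/def2-SVP in the gas phase of the exo meta path lies 2.9 kcal/mol below that of the endo meta path. The exo meta path is favoured over the endo meta path, of the paths computed. Between the exo paths of the two pairings, the barrier in electronic energy above the separated molecules at ωB97M-V/def2-TZVP//B3LYP-D3(BJ)/def2-SVP in the gas phase of the exo ortho path lies 4.4 kcal/mol above that of the exo meta path. Between the exo meta path and the endo ortho path, the barrier in electronic energy above the separated molecules at ωB97M-V/def2-TZVP//B3LYP-D3(BJ)/def2-SVP in the gas phase of the endo ortho path lies 5.7 kcal/mol above that of the exo meta path.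

What sets the transition states apart? By bond order is meant the Wiberg bond order in the IAO basis, by charge the IAO charge, at B3LYP-D3(BJ)/def2-SVP. The optimised saddle point of the endo meta path has C8-C5 at 2.09 Å and C1-C3 at 2.36 Å at the transition state of the endo meta path, and that of the exo meta path has C8-C5 at 2.15 Å and C1-C3 at 2.31 Å at the transition state of the exo meta path. On position along the path, the transition state of the endo meta path is early, and the transition state of the exo meta path is early. Turning to the ortho pairing, the exo ortho saddle point has C8-C3 at 2.12 Å and C1-C5 at 2.27 Å at the transition state of the exo ortho path, and the endo ortho saddle point has C8-C3 at 2.14 Å and C1-C5 at 2.24 Å at the transition state of the endo ortho path. Here the transition state of the exo ortho path is central, and the transition state of the endo ortho path is central. C8-C3 and C1-C5 are about equally far along at the transition state of the endo ortho path.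

The next question concerns the charges on the two ends of the diene, C8 and C1. In rising order of the charge on C8 at the transition state: the endo ortho path, -0.27 e, and the exo ortho path, -0.27 e, about the same; the endo meta path, -0.22 e, and the exo meta path, -0.22 e, about the same. In rising order of the charge on C1 at the transition state: the endo meta path, -0.25 e, and the exo meta path, -0.24 e, about the same; the exo ortho path, -0.17 e, and the endo ortho path, -0.16 e, about the same.

Does the charge on C8 go along with the barrier here?

Among the four paths, in every pair that differs in both, the lower barrier in electronic energy above the separated molecules at ωB97M-V/def2-TZVP//B3LYP-D3(BJ)/def2-SVP in the gas phase goes with the less negative charge on C8 at the transition state; in two further pairs the barrier differs though that charge does not.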